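Faced with `c1ccccc1/C=C1\C[N:3](C[C@H]2[C@H](c3ccccc3)N(N=C12)CCC)C.[Br:5][CH2:8]C=C>>C=C[CH2:8][N@+:3]1(C)C/C(=C\c2ccccc2)C2=NN(CCC)[C@@H](c3ccccc3)[C@@H]2C1.[Br-:5]`, the forecaster pictured the lone pair on N3 attacking C8 from the back. As drawn, the step is a displacement of halide from an alkyl halide by a tertiary amine. What has to be known here? Two things: how high the barrier stands, and how long N3-C8 and C8-Br5 are at the transition state.

What does the barrier depend on? The forecaster reasoned that two neutral partners would become an ion pair, with only their mutual attraction and the large substrate to stabilize the growing charges. That should make the barrier high and should stretch C8-Br5 well. What could moderate the cost? The forecaster expected bromide to be a good leaving group. It reasoned that the vinyl group should ease displacement at C8 through overlap of its pi system with the two changing bonds. Is the nitrogen hampered by its neighbours? The forecaster judged that the small primary carbon should keep that penalty modest. It argued that the conjugated system beyond N3 should reduce its nucleophilicity only slightly. What, then, should the barrier contain? The forecaster expected it to reflect mostly the intrinsic electronic cost and little loss of entropy. For the geometry, the forecaster expected C8-Br5 to be clearly stretched and N3-C8 to be well developed but clearly longer than in the product.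

Those are expectations; what can test them?

The coordinates and energies were computed with a neural network potential, OrbMol v2. The measure is gas-phase free energy (low modes treated after Grimme, at 298 K and 1 atm), from the partners' complex, except where stated.

How high is the step, then? The calculation puts it at a 29.3 kcal/mol barrier. The blind forecast of 19.0 kcal/mol for the barrier proved 10.3 kcal/mol too low. One starting conformer underlies the barrier.

What do the two changing bonds look like at the transition state? The charges and the Wiberg bond orders are from GFN2-xTB.

Take the bond that forms. A yardstick for N3-C8 comes from the product, with an N3-C8 distance of 1.52 Å at the path's end. The computed saddle point has an N3-C8 bond order of 0.35 in the transition structure and an N3-C8 distance of 1.99 Å at the saddle point. The forecast of 2.10 Å for N3-C8 was 0.11 Å too long.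

Now the bond that breaks. A yardstick for C8-Br5 comes from the reactant, with a C8-Br5 separation of 1.96 Å at the path's start. The computed saddle point shows a C8-Br5 bond order of 0.43 in the transition state and a C8-Br5 distance of 2.59 Å at the transition state. The forecast of 2.48 Å for C8-Br5 proved 0.11 Å too short. The potential imitates ωB97M-V/def2-TZVPD.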